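Two groups sit on the reacting atoms of `[CH2:4]=[O+:3][O-:1].CC(=O)/[CH:7]=[CH:6]/Cl>>CC(=O)[C@H:7]1[O:1][O:3][CH2:4][C@@H:6]1Cl`: a chlorine on C6 and an acetyl group on C7. Each of these two alkene carbons also bears one hydrogen. The chlorine and the acetyl group are drawn trans across C6-C7. The carbonyl carbon of the acetyl group stands next to C7, and it holds the carbonyl oxygen and a methyl group. On the other partner, C4 is a methylene end: it bears two hydrogens and no other group.

What are the two molecules? The left partner is an open chain of three atoms, C4, O3 and O1. Its double bond joins C4 to O3. O3 carries a formal positive charge, and O1, the terminal oxygen, carries a formal negative charge and has no other substituent. The right partner is an alkene with the chlorine at one end and the acetyl group at the other.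

As drawn, from left to right, this step is a 1,3-dipolar cycloaddition of a carbonyl oxide to an alkene.

Which new bonds appear? Two bonds form, and each joins an end of the three-atom chain to an alkene carbon. C4-C6 forms, linking the methylene end to the carbon that bears the chlorine. O1-C7 forms, linking the terminal oxygen to the carbon that bears the acetyl group.

What happens to the double bonds as drawn? C4-O3 drops to a single bond. C6-C7 drops to a single bond. The drawn product has no formal charge on O3 or O1, and the two oxygens remain bonded to each other. No atom leaves either partner, so the product holds every atom of both.

What does the product look like? It is a ring of five atoms, running C7, O1, O3, C4, C6 and back to C7, with its two oxygens adjacent. The chlorine stays on C6 and the acetyl group stays on C7, both as substituents on the ring. C4 keeps its two hydrogens and now stands between O3 and C6. C6 and C7 are drawn as stereocentres.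

What shape does the transition state take? It is endo, with the carbonyl of the acetyl group s-cis to the C6-C7 double bond.

How far a bond has come means the share that it has made of its change in Wiberg bond order between the path's two ends; energies are electronic, at B3LYP-D3(BJ)/def2-SVP, in the gas phase, counted from the complex of the two partners. The step has a barrier of 1.4 kcal/mol and a reaction energy of -54.6 kcal/mol. The saddle point has C4-C6 at 2.37 Å (bond order 0.24) and O1-C7 at 2.35 Å (bond order 0.18).

The 66 steps of its class, computed alike, have a median of 21% for how far the two forming bonds have come at the saddle point, and eight of ten lie between 17% and 27%; here it is 18% on the mean: this step lies at the lower edge of that span, within a point of its end. These steps split at their median reaction energy, -52.5 kcal/mol: the more downhill half has its saddle points at a median of 20%, the other half at 25%: in this class the bonds have come less far at the saddle points of the more downhill steps; this step is of the more downhill half. Three classes, computed alike and ordered by their median reaction energies, each with that median and, behind it, the median of how far the bonds have come at its saddle points: this step's own class, 66 steps: -52.5 kcal/mol, 21%; 165 steps of the kind a [3,3]-sigmatropic rearrangement of an allylic cyanate or thiocyanate to an isocyanate or isothiocyanate: -29.7 kcal/mol, 38%; 110 steps of the kind a Chugaev elimination: +5.0 kcal/mol, 46%. Within 6 points of the median of this step's class: there lie eight of ten or more of its steps, and so much a next step of the class has to allow for; less far the more downhill that next step is.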